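Look at what you have on the board before anything moves: `C1C[C:8](=[O+:2][O-:4])C1.N#CC1([SH:9])CC1>>N#CC1([S:9][C:8]2([O:2][OH:4])CCC2)CC1`. Partner A is `[O-:4][O+:2]=[C:8]1CCC1`, which bears O2, O4 and C8, and partner B is `N#CC1([SH:9])CC1`, which bears H9 and S9. As drawn, from left to right, this step is an addition of the S-H bond of a single thiol molecule across a carbonyl oxide, computed in the gas phase.

Partner A is a four-membered carbon ring. Its carbon C8 is double-bonded to O2, which has a formal plus charge, and O2 is bonded to O4, which has a formal minus charge. On either side of C8 stands a ring methylene group. Partner B has a three-membered carbon ring. One ring carbon bears both the cyano group and S9, and H9 sits on S9.

What has to happen? Two bonds form, C8-S9 and O4-H9. One breaks, S9-H9. C8-O2 drops to a single bond. In the product, C8 carries S9 and O2, and the former H9 sits on O4.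

That leaves you with open questions. Does H9 travel to O4 while S9 is still away from C8, or does S9 reach C8 while H9 stays on sulfur? Do the changes come in one stage or in two? Which partner gives electrons?

Go to the saddle point, which has a single imaginary frequency of 596i cm-1. Its optimised structure has C8-S9 at 2.96 Å and O4-H9 at 1.32 Å and S9-H9 at 1.56 Å at the transition state. Where did the breaking bond start? The path begins with S9-H9 measuring 1.39 Å at the reactant end of the path. And where do the new bonds end? The path closes with C8-S9 measuring 1.86 Å at the product end of the path and O4-H9 measuring 0.98 Å.

What moves in the imaginary mode? O4-H9 makes up 57% of the stretching of the three forming and breaking bonds in the imaginary mode, S9-H9 makes up 42% of the stretching of the three forming and breaking bonds in the imaginary mode, and C8-S9 makes up 1% of the stretching of the three forming and breaking bonds in the imaginary mode.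

How far has each bond come? For this question, the bond orders are of Wiberg's kind, in the IAO basis and the charges are IAO charges. On that scale, C8-S9 stands at 14% of its change in bond order at the transition state, O4-H9 stands at 33% of its change in bond order, and S9-H9 stands at 31% of its change in bond order. And the sequence? Along the path O4-H9 changes before C8-S9, and along the path O4-H9 and S9-H9 change together. Along the path the bonds change in one stage. Where between reactant and product does this saddle point lie? The transition state is early.

How high is the barrier? For the energies, unless something else is named, barriers are counted from the separated molecules and given in electronic energy with zero-point energy, in the gas phase, at B3LYP-D3(BJ)/def2-SVP. The calculation gives this step a barrier of -15.7 kcal/mol above the separated molecules, in electronic energy with zero-point energy at B3LYP-D3(BJ)/def2-SVP in the gas phase. Beside it stands a barrier of 2.6 kcal/mol above the complex of the two partners, in electronic energy with zero-point energy at B3LYP-D3(BJ)/def2-SVP in the gas phase. The depth of the complex is no sharp number here: in a double-zeta basis close partners borrow each other's basis functions, and that lowers both the complex and the transition state by a few kcal/mol against the separated molecules. Counted from the separated molecules this barrier is negative: the two first bind to a complex 18.3 kcal/mol below them, and the saddle point still lies below where they started.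

Now the electrons. Among the frontier orbitals, the gap from the HOMO of partner B to the LUMO of partner A, 5.3 eV, is smaller than the gap from the HOMO of partner A to the LUMO of partner B, 5.8 eV. In the charges, partner A has given up 0.16 e of charge at the transition state, and partner B has taken up 0.16 e of charge at the transition state.

What does it cost to bend each partner into shape? The electronic distortion energy of partner A at B3LYP-D3(BJ)/def2-SVP in the gas phase, 4.2 kcal/mol, is smaller than that of partner B, 11.0 kcal/mol. Once bent, the two partners meet with an electronic interaction energy of -30.7 kcal/mol between the two distorted partners at the transition state at B3LYP-D3(BJ)/def2-SVP in the gas phase.

Where does the step end, then? You finish with a reaction energy of -46.1 kcal/mol between the separate, relaxed molecules of the two sides, in electronic energy with zero-point energy at B3LYP-D3(BJ)/def2-SVP in the gas phase.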